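`FC(F)(F)c1ccc([N:1]=[N+:9]=[N-:8])cc1.C/[CH:7]=[CH:4]/C>>C[C@H:7]1[N:1](c2ccc(C(F)(F)F)cc2)[N:9]=[N:8][C@@H:4]1C`

`FC(F)(F)c1ccc([N:1]=[N+:9]=[N-:8])cc1.CO/[CH:7]=[CH:4]/C>>CO[C@@H:7]1[N:1](c2ccc(C(F)(F)F)cc2)[N:9]=[N:8][C@H:4]1C`

The pair shown is made of two reactions of a single class: from left to right as drawn, a 1,3-dipolar cycloaddition of an azide to an alkene each time.

Both reactions have the same azide on the left-hand side: a benzene ring carrying a trifluoromethyl group, with the chain of N1, N9 and N8 attached para to that group through N1. In both, the second left-hand molecule is an alkene with the double bond C7-C4 and a methyl group on C4. In the methyl member, C7 of this alkene bears a methyl group; in the methoxy member, C7 bears a methoxy group, attached through its oxygen. The right-hand side of each reaction is a single molecule, a five-membered ring made up of N1, N9, N8, C4 and C7, with the aryl group on N1. This ring has two bonds that the left-hand side lacks: N1-C7 and N8-C4 form. N1-N9 drops to a single bond, and C7-C4 drops to a single bond, so no pair of atoms bonded on the left is separated on the right. The one group changed from one member to the other is the group on C7, methyl against methoxy. On each side it sits directly on an atom whose bonds change: on the left, C7 is a carbon of the double bond; on the right, C7 is a ring carbon bonded to N1 and C4.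

The four reaction energies are electronic energies, computed for the gas phase; either member's reaction energy is a difference between the separate, relaxed molecules of the two sides: right-hand side less left-hand side; the same structures, those optimised at B3LYP-D3(BJ)/def2-SVP, are used at both levels; two reaction energies within 1.0 kcal/mol of each other are too close to call; otherwise the more negative one is named as the lower.

At B3LYP-D3(BJ)/def2-SVP, -29.8 kcal/mol is computed as the reaction energy of the methyl member, -30.7 kcal/mol as that of the methoxy member; the two differ by 0.9 kcal/mol: too close to call.

For the reaction energy at ωB97M-V/def2-TZVP the calculation returns -32.9 kcal/mol for the methyl member and -34.6 kcal/mol for the methoxy member: a difference of 1.7 kcal/mol, and the methoxy member lies lower.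

Subtracting the methyl member's reaction energy from the methoxy member's gives the energy of a formal exchange: the methoxy member's reaction forwards, the methyl member's backwards.

The shifts from B3LYP-D3(BJ)/def2-SVP to ωB97M-V/def2-TZVP are -3.1 kcal/mol (the methyl member) and -3.9 kcal/mol (the methoxy member); with its sign, the difference is -0.9 kcal/mol before and -1.7 kcal/mol after the change, 0.8 kcal/mol apart.

For 490 pairs from 505 reactions of the class, a reaction energy shifts by 2.9 kcal/mol in the median, a difference by 0.4 kcal/mol (sizes only); eight in ten differences change by 0.9 kcal/mol at most; ranking is possible at B3LYP-D3(BJ)/def2-SVP for 350 pairs: at ωB97M-V/def2-TZVP the ranking comes out the same in 297, opposite in 3, too close to call in 50; this pair was itself counted.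

Looking ahead to the next pair of this class, take the difference as it stands at B3LYP-D3(BJ)/def2-SVP and use that value at ωB97M-V/def2-TZVP: eight pairs out of ten stay within 0.9 kcal/mol; of the 350 ranked pairs the ranking survives in 297; one reaction energy alone shifts by 2.9 kcal/mol in the median, at least double the 0.4 kcal/mol of a difference; the counts compare one setting with the other and give no verdict on either level.

This pair's own difference changes by 0.8 kcal/mol between the two settings, within the rule's 0.9 kcal/mol; the call is too close at B3LYP-D3(BJ)/def2-SVP; at ωB97M-V/def2-TZVP the lower reaction energy belongs to the methoxy member.

How often such an estimate holds was counted on some computed cases of the class; for further cases it may hold less often.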